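A: On seeing `O=[C:6]1[O:8][C@@H:4]2[CH:11]=[CH:7][C@@:10]1(F)[CH:9]=[C:2]2C1CC1>>O=[C:6]=[O:8].F[c:10]1[cH:7][cH:11][cH:4][c:2](C2CC2)[cH:9]1` the forecaster thought of one bridged lactone ring falling apart to carbon dioxide and a benzene ring.

B: Read me the reactant first.

A: C6 is the carbonyl carbon, bonded to C10 and to the ring oxygen O8, and O8 is bonded to C4. That two-atom bridge spans a six-membered carbon ring of C2, C4, C11, C7, C10 and C9, with double bonds at C7-C11 and C9-C2. Fluorine stands on C10 and the cyclopropyl group on C2.

B: What is the step called?

A: As drawn, from left to right, this step is a retro-Diels-Alder loss of carbon dioxide from the bicyclic adduct of a 2-pyrone and an alkyne.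

B: Which bonds go?

A: C10-C6 and C4-O8 break, and the bridge leaves as carbon dioxide. In the drawn product the six ring carbons make up a benzene ring that keeps the fluorine on C10 and the cyclopropyl group on C2.

B: What did the forecaster make of the energy?

A: The forecaster judged carbon dioxide and the new ring to be very stable products. It reasoned that such products should keep the barrier down. It guessed one figure for the barrier from that.

B: And the two breaking bonds?

A: The forecaster thought C4-O8 the weaker and the more polar of the pair. It expected C4-O8 to be stretched somewhat more than C10-C6 at the transition state, and it guessed a distance for each.

B: The overall look of the saddle point?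

A: The forecaster expected a central geometry, clearly neither early nor late.

B: Now the calculation. How far apart do C10 and C6 get?

A: The calculation has a C10-C6 distance of 1.56 Å at the reactant end of the path and a C10-C6 distance of 1.77 Å at the transition state. The forecast of 2.08 Å for C10-C6 is 0.31 Å longer than the calculated value.

B: And the carbon-oxygen bond?

A: Here the optimised structures have a C4-O8 distance of 1.47 Å at the reactant end of the path and a C4-O8 distance of 1.90 Å at the transition state. The forecast of 2.18 Å for C4-O8 is 0.28 Å longer than the calculated value.

B: How high is the climb, and where does the path end?

A: Unless something else is named, an energy here is an enthalpy at ωB97M-V/def2-TZVP on geometries from B3LYP-D3(BJ)/def2-SVP in the gas phase, and a barrier is counted from the reactant at its lowest located minimum. The calculation sets the whole step at a reaction energy of -47.4 kcal/mol in enthalpy between the separate, relaxed molecules of the two sides at ωB97M-V/def2-TZVP//B3LYP-D3(BJ)/def2-SVP in the gas phase. For the climb itself, on the geometries optimised at B3LYP-D3(BJ)/def2-SVP, the saddle point's and those of the minima on both sides, the barrier in enthalpy above the reactant at its lowest located minimum in the gas phase comes to 12.8 kcal/mol at B3LYP-D3(BJ)/def2-SVP, 11.5 kcal/mol at B3LYP-D3(BJ)/def2-TZVP, 18.8 kcal/mol at M06-2X/6-31G(d), 16.2 kcal/mol at PBE0-D3(BJ)/def2-SVP and 17.8 kcal/mol at ωB97M-V/def2-TZVP. The blind forecast of 26.0 kcal/mol for the barrier in enthalpy above the reactant at its lowest located minimum at ωB97M-V/def2-TZVP//B3LYP-D3(BJ)/def2-SVP in the gas phase lies 8.2 kcal/mol over the calculated value.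

B: And with a continuum around the molecule?

A: Going from the gas phase to the SMD (solvation model based on density) continuum model of acetonitrile at B3LYP-D3(BJ)/def2-SVP, in electronic energy, moves the barrier, counted from the reactant at its lowest located minimum, by 0.7 kcal/mol, which counts as about the same. On the other side of the range of media, going from the gas phase to the SMD (solvation model based on density) continuum model of toluene at B3LYP-D3(BJ)/def2-SVP, in electronic energy, moves the barrier, counted from the reactant at its lowest located minimum, by 0.4 kcal/mol, which counts as about the same.

B: Which quantity comes next?

A: The bonds themselves. Charges are IAO charges and bond orders are Wiberg bond orders in the IAO basis, at B3LYP-D3(BJ)/def2-SVP. At the saddle point the ring offers C7-C11 with a bond order of 1.70 at the transition state and C9-C2 with a bond order of 1.66. Around C10 stand C10-C7 with a bond order of 1.09 and C10-C9 with a bond order of 1.08. Around C4 stand C11-C4 with a bond order of 1.17 and C4-C2 with a bond order of 1.13.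

B: And the pair that break?

A: The bond order of C10-C6 at the transition state, 0.60, is larger than that of C4-O8, 0.47. C10-C6 stands at 30% of its change in bond order at the transition state, and C4-O8 stands at 48% of its change in bond order. C4-O8 is further along than C10-C6 at the transition state.

B: Taken over the whole path?

A: Along the path the bonds change in one stage. The two breaking bonds have made 39% of their change in bond order on average at the transition state. The blind forecast that the transition state would be central does not hold: the saddle point is early.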